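How high is the barrier when a ruthenium carbene closes onto the alkene held at the same metal? The drawing of the step supplies the starting point for an answer.

`[Ru:3]<-1(<-[CH:2](Cn2ccc(c2)N2C[C@H](COC)OC2=O)=[CH2:1]1)(<-[P](C1CCCCC1)(C1CCCCC1)C1CCCCC1)(=[CH:6]c1ccc(F)cc1)([Cl:4])[Cl:5]>>[Ru:3]1([C@H:2]([CH2:1][C@@H:6]1c1ccc(cc1)F)Cn1ccc(N2C[C@@H](OC2=O)COC)c1)(<-[P](C1CCCCC1)(C1CCCCC1)C1CCCCC1)([Cl:4])[Cl:5]`

The step is the closure of a four-membered ring from a ruthenium carbene and a bound alkene. As drawn, C6-C1 forms; the side-on hold of the alkene gives way to a bond from C2 to Ru3. At the start Ru3 holds tricyclohexylphosphine and two chloride ligands. The carbene carbon C6 carries a hydrogen and a fluorophenyl group. In the alkene, C1 is a terminal methylene, while C2 carries a methylene arm to a pyrrole ring, whose far substituent is an oxazolidinone ring with a methoxymethyl group. The new ring contains Ru3, C2, C1 and C6, with the fluorophenyl group on C6 and the pyrrolylmethyl arm on C2. A neural network potential named OrbMol v2 produced energies and geometries; OrbMol v2 approximates ωB97M-V/def2-TZVPD, and a small network trained at this level on similar steps corrected energies and geometries alike. The complex was taken as a singlet throughout.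

The forecaster was given the structures, the type of step, the method and a remark on the start, and no number. The forecaster reasoned that the metal's existing bonding was reorganised rather than broken, and it judged the motion short and fairly easy from the alkene complex. It expected the phosphine, a strong donor, to help the metal push electrons into the alkene, yet to stabilise the electron-poor, contracted ring less well than a stronger carbon donor would, which placed the ring slightly uphill. It also reasoned that the chlorides had to stay roughly opposite each other during ring formation, at some cost in bending strain. The forecaster judged that the fluorophenyl group lost conjugation with the carbene as C6 pyramidalised, and that the fluorine changed this little. It expected the arm on C2 to add cost by sitting next to the bulky phosphine, but it reasoned that the unhindered methylene C1 kept the approach accessible. It further expected the large, flexible side chain to lose part of its dispersion stabilisation on closing. Given an uphill step, it judged the saddle point fairly late.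

Gas-phase electronic energy is meant, measured from the first minimum. The closure requires a climb of 3.6 kcal/mol to the saddle point. The barrier comes from one starting conformer. For the barrier the guess stood at 10.5 kcal/mol, 6.9 kcal/mol too high. The step ends 1.3 kcal/mol above its start. The guess for end minus start, 3.5 kcal/mol, came out 2.2 kcal/mol too high. The product form faces a barrier of 2.3 kcal/mol for the way back. In one direction, forward or back, the barrier is near the method's error. The electronic energies hold no zero-point energy.

The forming bond comes next. C6-C1 passes from 1.97 Å in the transition structure to 1.59 Å in the product form. For C6-C1 at the saddle the guess came to 2.14 Å, 0.17 Å too long. The alkene carbons and the metal complete the picture of the new ring. C2-C1 is 1.36 Å in the reactant form, 1.44 Å in the transition structure and 1.58 Å in the product form. At the saddle point Ru3-C2 is 2.08 Å, in the product form 1.95 Å. Ru3-C6 goes from 1.84 Å through 1.87 Å at the transition state to 1.96 Å. At the end C1 is within reach of Ru3, a contact that is not drawn. At the saddle point Ru3-C1 is 2.24 Å, in the product form 2.21 Å. The angle Cl4-Ru3-Cl5 is 169° in the reactant form, 170° in the transition state and 173° in the product form.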